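What can be read off the drawing alone? The first partner, `[H]/[N:7]=[CH:10]/[CH:4]=[C:8]=[NH:9]`, is a chain of five heavy atoms. N7 is an imine nitrogen bearing one hydrogen and is doubly bonded to C10. C10 is singly bonded to C4. C4 is doubly bonded to C8, and C8 in turn is doubly bonded to the terminal nitrogen N9, so C8 carries two cumulated double bonds and no hydrogen. The second partner is ethylene, `C=[CH2:1]`, in which C1 bears H1 and nothing but hydrogens sits on either carbon. The product is `[H]/[N:9]=[C:8](/[CH:4]=[CH:10]\[NH2:7])[CH:1]=C`.

Which bonds must change? C8-C1 forms and N7-H1 forms, while C1-H1 breaks. As drawn, N7-C10 drops to a single bond, C4-C10 rises to a double bond, and C8-C4 drops to a single bond. The reacting atoms C1, H1, N7, C10, C4 and C8 make a ring of six atoms at the transition state.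

What would one say with no number at hand? The forecaster reasoned that H1 leaves a vinylic carbon, where the bond to hydrogen is strong and nothing assists its loss. It reasoned that ethylene is an unactivated partner, so the barrier should exceed that of ordinary hydrogen-and-carbon transfers of this type. The forecaster pictured C8 as the electrophilic site, and it expected the carbon-carbon bond to develop ahead of the hydrogen transfer. Within that transfer, C1-H1 was expected to stretch before N7-H1 takes shape. The forecaster thought that the product's pull and the difficult hydrogen loss would balance, so the transition state should sit midway. It expected the path to show two stages across its one transition state.

Before any number can be weighed, its meaning has to be fixed. For what follows, energies are given in electronic energy at B3LYP-D3(BJ)/def2-SVP in the gas phase, unless something else is named, and a barrier is counted from the complex of the two partners. Likewise, the charges are IAO charges and the bond orders are of Wiberg's kind, in the IAO basis.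

Where do the three atoms pairs stand at the reactant end of the path? In the calculation, at 2% of the stretch of the path in which the bonds change the electronic energy at B3LYP-D3(BJ)/def2-SVP in the gas phase is 11.8 kcal/mol above the complex of the two partners, with C8-C1 at 2.52 Å (bond order 0.05), N7-H1 at 1.87 Å (0.07), C1-H1 at 1.10 Å (0.87).

The next thing to know is where the top of the path sits. According to the computed path, the transition state lies at 54% of the stretch of the path in which the bonds change. On its position, the blind forecast that the transition state would be central does not hold: judged by how far the bond changes have come, the transition state is early.

How high is that top? The path passes over a barrier of 32.6 kcal/mol in electronic energy above the complex of the two partners at B3LYP-D3(BJ)/def2-SVP in the gas phase. Single-point energies on the same geometries yield a barrier of 40.1 kcal/mol in electronic energy above the complex of the two partners at ωB97M-V/def2-TZVP//B3LYP-D3(BJ)/def2-SVP in the gas phase. The blind forecast of 45.0 kcal/mol for the barrier in electronic energy above the complex of the two partners at B3LYP-D3(BJ)/def2-SVP in the gas phase was 12.4 kcal/mol too high.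

Do the hydrogen's two bonds change one after the other? The blind forecast that C1-H1 would change before N7-H1 along the path stays open: the calculation does not settle it. As for the form of the path, the forecast that the path would run in two stages does not hold: the path has a single stage.

What remains to be checked is the product end, where the new carbon-carbon and nitrogen-hydrogen distances and the energy are the things to look at: at 98% of the stretch of the path in which the bonds change the electronic energy at B3LYP-D3(BJ)/def2-SVP in the gas phase is 12.8 kcal/mol below the complex of the two partners, with C8-C1 at 1.64 Å (bond order 0.93), N7-H1 at 1.02 Å (0.86), C1-H1 at 1.92 Å (0.05).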